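Notes to self, starting with the groups on and next to the reacting atoms, as drawn: `CO/[CH:8]=[CH:7]/[CH:4]=[CH2:5].C[C:6](c1ccccc1)=[S:9]>>CO[C@H:8]1[CH:7]=[CH:4][CH2:5][C@:6](C)(c2ccccc2)[S:9]1`. The step drawn here, read from left to right, is a hetero-Diels-Alder reaction of a diene with a thiocarbonyl compound. On the left stand two molecules. The diene is an open chain of four carbons in the order C8, C7, C4, C5, with double bonds C7-C8 and C5-C4 joined by the single bond C4-C7. C8 carries a methoxy group and one hydrogen, and the double bond C7-C8 is drawn trans, with the methoxy group and C4 on opposite sides. C5 is the other end of the chain, a methylene end with two hydrogens. The thiocarbonyl compound has its carbon, C6, double-bonded to the sulfur S9. C6 also bears a methyl group and a phenyl ring, and it has no hydrogen. On the right stands one molecule, a ring of six atoms: S9, C8, C7, C4, C5 and C6, with sulfur as the one heteroatom in the ring. Two bonds are new: C5-C6 forms between the methylene end and the thiocarbonyl carbon, and C8-S9 forms between the methoxy-bearing carbon and sulfur. C6-S9 drops to a single bond, C7-C8 drops to a single bond, and C5-C4 drops to a single bond. C4-C7 rises to a double bond, the one carbon-carbon double bond of the ring. C8 and C6, each bonded to S9, are drawn as stereocentres in the product. Reaction energies are differences between the separate, relaxed molecules of the two sides; the two levels differ in how the energy is computed, not in the structures: the geometries are those of B3LYP-D3(BJ)/def2-SVP; all energies are electronic energies in the gas phase. The reaction energy of this step is -30.5 kcal/mol at M06-2X/def2-TZVP, -33.6 kcal/mol at ωB97M-V/def2-TZVP; that is a shift of -3.1 kcal/mol. Among the 160 steps counted for this class, the shift has a median of -2.8 kcal/mol, eight of ten from -4.3 kcal/mol to -1.4 kcal/mol; this step is among those counted and lies inside that span. For a further step in this class, the estimate of the reaction energy at ωB97M-V/def2-TZVP is the value at M06-2X/def2-TZVP less 2.8 kcal/mol, give or take 1.5 kcal/mol (how far that span reaches from its median); what the margin covers is the shift's spread among the counted steps, not the error of either level; 1.5 kcal/mol of margin on a median of 2.8 kcal/mol is more than half: what carries to a further step is the direction of the shift more than its size. For this step the rule yields -30.5 kcal/mol less 2.8 kcal/mol, that is -33.3 kcal/mol; the calculation at ωB97M-V/def2-TZVP has -33.6 kcal/mol, a gap of 0.3 kcal/mol, inside the margin; the rule aside, 3.1 kcal/mol separates the value at M06-2X/def2-TZVP from the value at ωB97M-V/def2-TZVP.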